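Take the groups first, and read them off this drawing: `COC(=O)C[C@:4]12O[C@H:8]([CH:9]=[CH:3]1)[C:1](C(F)(F)F)=[C:7]2C(F)(F)F>>COC(=O)C[c:4]1o[cH:8][cH:9][cH:3]1.FC(F)(F)[C:1]#[C:7]C(F)(F)F`. As drawn, from left to right, this step is a retro-Diels-Alder loss of an alkyne from a 7-oxanorbornadiene to a furan.

What do you find at C1 and C7? Each of these two carbons carries a trifluoromethyl group, and a double bond joins them. And at C4? A methylene group links it to the ester group, a methyl ester, and C4 is also bonded to the bridging oxygen, to C3 and to C7. C8 carries a hydrogen and is bonded to that oxygen, to C9 and to C1. The second double bond of the reactant is C3-C9, with a hydrogen on each of its carbons.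

Now step back from the atoms. The reactant is one molecule, built on a six-membered carbon ring with an oxygen atom bridging it.

What stands on the product side? You have two molecules: a furan built from C4, C3, C9, C8 and the oxygen, and an alkyne built from C1 and C7. Which bonds are gone? C4-C7 breaks and C8-C1 breaks. Which are new? Between atoms that were apart, none: every bond on the product side joins atoms already bonded in the reactant. In the furan ring, C4-C3 rises to a double bond, C9-C8 rises to a double bond, and C3-C9 drops to a single bond. C1-C7 is drawn triple in the alkyne.

The comparison is of electronic energies in the gas phase; one set of geometries, optimised at B3LYP-D3(BJ)/def2-SVP, serves both levels; each reaction energy is taken between the separate, relaxed molecules of the two sides. For this step the calculation gives a reaction energy of 15.5 kcal/mol at B3LYP/def2-SVP and of 25.8 kcal/mol at B3LYP-D3(BJ)/def2-SVP, a shift of +10.3 kcal/mol. Over 242 counted steps of this class, shifts run from +5.5 kcal/mol to +10.2 kcal/mol in eight cases of ten, with a median of +7.0 kcal/mol; this step is among those counted and lies over that span. Given a further step of the class, add 7.0 kcal/mol to the value at B3LYP/def2-SVP, and the result estimates that step's reaction energy at B3LYP-D3(BJ)/def2-SVP, with a margin of 3.2 kcal/mol, that span's farthest reach from its median; it is the shift's spread that the margin measures: how near either level comes to the true value is another matter. Worked on this step, 15.5 kcal/mol plus 7.0 kcal/mol makes 22.5 kcal/mol, where B3LYP-D3(BJ)/def2-SVP gives 25.8 kcal/mol; the two values lie 3.3 kcal/mol apart, outside the margin.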